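The step `N#Cc1ccc(/[N:3]=[CH:9]/[C:1]2=[C:6]([CH3:8])CCC2)cc1>>N#Cc1ccc([NH:3]/[CH:9]=[C:1]2/CCC[C:6]2=[CH2:8])cc1` requires one new bond, H8-N3, and the loss of one bond, H8-C8. As drawn, from left to right, this step is a [1,5] sigmatropic shift of hydrogen from a methyl group, cis to the imine carbon and facing the lone pair of nitrogen, to the nitrogen of a 1-azadiene, giving a dienamine. The reactant is an imine. Its nitrogen, N3, bears a phenyl ring with a cyano group in the para position, and its carbon, C9, bears one hydrogen and is joined to C1. The reactant also holds a five-membered carbon ring with one double bond. That double bond is C6-C1, and neither of its two atoms carries a hydrogen. C1 bears the imine carbon C9, while C6 bears the methyl carbon C8, which holds H8 and two further hydrogens. Three methylene groups link C6 back to C1 and complete the ring. In the step, H8 passes from C8 to N3. C9-N3 drops to a single bond. In the product, N3 has three single bonds, to the former H8, to C9 and to a carbon of the phenyl ring. C1-C9 rises to a double bond, which places C9, with its one hydrogen, outside the ring as an alkene carbon. C6-C1 drops to a single bond, and C8-C6 rises to a double bond. C8 is a methylene end in the product, with two hydrogens. Both carbon-carbon double bonds of the product stand outside the ring, on the neighbouring ring atoms C1 and C6. The energies are electronic, in the gas phase; each reaction energy is taken between the reactant and the product, each at its lowest located minimum; one set of geometries, optimised at B3LYP-D3(BJ)/def2-SVP, serves both levels. This step's reaction energy reads 5.0 kcal/mol at M06-2X/def2-TZVP and 6.2 kcal/mol at ωB97M-V/def2-TZVP: a shift of +1.2 kcal/mol. Among the 193 steps counted for this class, the same change of level shifts the reaction energy by +1.1 kcal/mol in the median, by +0.6 kcal/mol to +1.5 kcal/mol in eight of ten; among those counted, this step lies inside that span. For a further step in this class, the class's rule gives that step's reaction energy at ωB97M-V/def2-TZVP as the one at M06-2X/def2-TZVP plus 1.1 kcal/mol, with a margin of 0.5 kcal/mol (how far that span reaches from its median); the margin tells how well the one level can stand in for the other in this class, not how accurate either is. Applied to this step, the rule turns 5.0 kcal/mol into 6.1 kcal/mol (plus 1.1 kcal/mol); at ωB97M-V/def2-TZVP the calculation gives 6.2 kcal/mol; the difference, 0.1 kcal/mol, is inside the margin; if the 1.1 kcal/mol is left out, the gap comes to 1.2 kcal/mol.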